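In `CC[C:1](=[O:6])[SiH3:3]>>CC[C:1][O:6][SiH3:3]`, the bond to be made is Si3-O6 and the bond to be broken is Si3-C1. As drawn, from left to right, this step is a 1,2-shift of silicon from carbon to oxygen in an acylsilane. Both molecules as drawn are neutral and open-chain, with five heavy atoms each, and they are isomers: no atom enters or leaves. In the reactant, C1 is a carbonyl carbon with three neighbours: the ethyl group, O6 through a double bond, and Si3 through a single bond. O6 is terminal, and C1 is its one neighbour. Si3 carries three hydrogens, and C1 is its one heavy neighbour. The ethyl group consists of a methylene attached to C1 and a methyl at its end. That group and the three silicon-hydrogen bonds stand outside the list of changing bonds, so the change is confined to C1, O6 and Si3. These three atoms are already close in the drawn connectivity: C1 is bonded to both of the others, and the new bond joins the two atoms that share C1 as a neighbour. As Si3-C1 breaks and Si3-O6 forms, C1-O6 drops to a single bond. What is new in the product is the silicon-oxygen link: O6 now bears Si3 and C1, and Si3 has oxygen as its one heavy neighbour. C1 now bears two groups, the ethyl group and O6.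
Barriers from the reactant at its lowest located minimum, in electronic energy, in the gas phase, on geometries optimised at B3LYP-D3(BJ)/def2-SVP. Between B3LYP-D3(BJ)/def2-SVP and ωB97M-V/def2-TZVP this step's barrier moves by -7.3 kcal/mol: from 37.0 kcal/mol to 29.7 kcal/mol. The class's own record, 77 steps computed alike: a median move of -7.0 kcal/mol, eight of ten from -7.7 kcal/mol to -6.7 kcal/mol: this step lies inside that span. Add the class's median to a barrier at B3LYP-D3(BJ)/def2-SVP: in eight of ten or more of these steps the sum lay within 0.7 kcal/mol of the barrier at ωB97M-V/def2-TZVP; on a next step of the class allow for as much. This step's own sum, 30.0 kcal/mol, misses its barrier at ωB97M-V/def2-TZVP by 0.3 kcal/mol: within the allowance; with nothing added the two barriers lie 7.3 kcal/mol apart; this step is itself among the 77 steps counted.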